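Student: How high is the barrier of this step, and which of the quoted numbers counts as the barrier?

Tutor: Let us look at the drawing first: `[CH2:8]=[N+:6]=[N-:1].c1csc([C:2]#[CH:7])c1>>c1csc([C:2]2=[CH:7][N:1]=[N:6][CH2:8]2)c1`. On the left, C8 is a bare methylene end joined to N6, and N6 is joined to the terminal N1. In the alkyne, C2 carries the thiophene ring and C7 carries one hydrogen. Two bonds form, C8-C2 and N1-C7. C8-N6 drops to a single bond, and C2-C7 is drawn triple on the left and double on the right. The product holds a five-membered ring of C2, C7, N1, N6 and C8.

As drawn, from left to right, this step is a 1,3-dipolar cycloaddition of a diazo compound to an alkyne.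

Before any energy, consider what one would expect from these structures. The forecaster reasoned that the thiophene ring would lower the acceptor orbital of the alkyne somewhat by extending conjugation. It thought the ring no strong activator, so the reaction should be accelerated only modestly relative to a bare alkyne. The forecaster judged that the small dipole had a low distortion cost. The forecaster assumed that one new bond running ahead of the other would add little penalty. For the reaction energy, the forecaster reasoned that two pi bonds would be traded for two new sigma bonds. It concluded that the step should run downhill.

Now we need a reference point. The level is ωB97M-V/def2-TZVP//B3LYP-D3(BJ)/def2-SVP in the gas phase, the energies are given in electronic energy and a barrier is counted from the separated molecules, unless something else is named. On that footing the calculation arrives at a barrier that comes to 17.0 kcal/mol in electronic energy above the separated molecules at ωB97M-V/def2-TZVP//B3LYP-D3(BJ)/def2-SVP in the gas phase. The blind forecast of 15.0 kcal/mol for the barrier in electronic energy above the separated molecules at ωB97M-V/def2-TZVP//B3LYP-D3(BJ)/def2-SVP in the gas phase lies 2.0 kcal/mol under the calculated value and counts as a hit.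

Keep the same saddle point and change the kind of energy. Next in line is a barrier that comes to 18.5 kcal/mol in electronic energy with zero-point energy above the separated molecules at ωB97M-V/def2-TZVP//B3LYP-D3(BJ)/def2-SVP in the gas phase. Going from electronic energy to electronic energy with zero-point energy at B3LYP-D3(BJ)/def2-SVP in the gas phase raises the barrier, counted from the separated molecules, by 1.5 kcal/mol.

The enthalpy of activation is the heat content of the saddle point minus that of the separated molecules, with the zero-point and thermal vibrational terms included. Here the step has a barrier that comes to 17.8 kcal/mol in enthalpy above the separated molecules at ωB97M-V/def2-TZVP//B3LYP-D3(BJ)/def2-SVP in the gas phase. Going from electronic energy to enthalpy at B3LYP-D3(BJ)/def2-SVP in the gas phase moves the barrier, counted from the separated molecules, by 0.8 kcal/mol: the two values count as about the same.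

Free energy comes next, and it brings a barrier that comes to 29.5 kcal/mol in free energy (harmonic, 1 atm) above the separated molecules at ωB97M-V/def2-TZVP//B3LYP-D3(BJ)/def2-SVP in the gas phase. Going from electronic energy to free energy (harmonic, 1 atm) at B3LYP-D3(BJ)/def2-SVP in the gas phase raises the barrier, counted from the separated molecules, by 12.5 kcal/mol. The treatment of the low modes yields a barrier that comes to 30.1 kcal/mol in free energy (low modes after Grimme, 1 atm) above the separated molecules at ωB97M-V/def2-TZVP//B3LYP-D3(BJ)/def2-SVP in the gas phase. The change of standard state brings a barrier that comes to 27.6 kcal/mol in free energy (harmonic, 1 M) above the separated molecules at ωB97M-V/def2-TZVP//B3LYP-D3(BJ)/def2-SVP in the gas phase. With the low modes treated as well, the step shows a barrier that comes to 28.3 kcal/mol in free energy (low modes after Grimme, 1 M) above the separated molecules at ωB97M-V/def2-TZVP//B3LYP-D3(BJ)/def2-SVP in the gas phase.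

Now hold the geometries fixed and vary the level. The barrier in electronic energy above the separated molecules in the gas phase, always with the saddle point and the minima on both sides as optimised at B3LYP-D3(BJ)/def2-SVP, comes to 13.4 kcal/mol at B3LYP-D3(BJ)/def2-SVP, 18.2 kcal/mol at M06-2X/def2-TZVP, 17.9 kcal/mol at ωB97X-D/6-311+G(d,p) and 17.0 kcal/mol at ωB97M-V/def2-TZVP. Set against the level of the geometries, in electronic energy in the gas phase, the change from B3LYP-D3(BJ)/def2-SVP to M06-2X/def2-TZVP//B3LYP-D3(BJ)/def2-SVP raises the barrier, counted from the separated molecules, by 4.8 kcal/mol. Likewise, in electronic energy in the gas phase, the change from B3LYP-D3(BJ)/def2-SVP to ωB97X-D/6-311+G(d,p)//B3LYP-D3(BJ)/def2-SVP raises the barrier, counted from the separated molecules, by 4.5 kcal/mol.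

Finally, we reach the product. The path ends with a -54.3 kcal/mol reaction energy in electronic energy between the minima at the two ends of the path at ωB97M-V/def2-TZVP//B3LYP-D3(BJ)/def2-SVP in the gas phase. The same path carries a -51.5 kcal/mol reaction energy in electronic energy between the minima at the two ends of the path at B3LYP-D3(BJ)/def2-SVP in the gas phase. The step also has a -57.4 kcal/mol reaction energy in electronic energy between the separate, relaxed molecules of the two sides at ωB97M-V/def2-TZVP//B3LYP-D3(BJ)/def2-SVP in the gas phase. The blind forecast of -55.0 kcal/mol for the reaction energy in electronic energy between the separate, relaxed molecules of the two sides at ωB97M-V/def2-TZVP//B3LYP-D3(BJ)/def2-SVP in the gas phase lies 2.4 kcal/mol over the calculated value.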